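What can be read off `C[C:2](C)=[N:7][CH:6]=[C:3]=N` before any energy is asked for? C2 bears two methyl groups and is doubly bonded to N7. N7 is singly bonded to C6, a carbon with one hydrogen. C6 is doubly bonded to C3, and C3 carries a second double bond to a terminal nitrogen with one hydrogen. The chain C2, N7, C6, C3 therefore has a carbon at each end, and these two carbons share no bond in the reactant.

In the product `[H]/N=[C:3]1\[CH:6]=[N:7][C:2]1(C)C` they do. C2-C3 forms. C6-C3 drops to a single bond, C6-N7 rises to a double bond, and C2-N7 drops to a single bond. The two methyl groups stay on C2, and the terminal nitrogen stays doubly bonded to C3, outside the chain. At the saddle point the reacting atoms form a ring of four atoms.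

A sceptic asks what a barrier for this closure means until its conventions are fixed. For the whole text, the level is B3LYP-D3(BJ)/def2-SVP in the gas phase and the energies are given in electronic energy, unless something else is named; a barrier is counted from the minimum at the reactant end of the path. The saddle point and the minima on both sides were optimised at that level, and every other level is a single point on those geometries.

Two things are open. How much does the barrier move when the level changes? And which way does it go for each of the two other levels?

The shifts come before the heights. For the one level, set against B3LYP-D3(BJ)/def2-SVP, M06-2X/def2-TZVP//B3LYP-D3(BJ)/def2-SVP raises the barrier, counted from the minimum at the reactant end of the path, by 2.8 kcal/mol, both in electronic energy in the gas phase. For the other, set against B3LYP-D3(BJ)/def2-SVP, ωB97M-V/def2-TZVP//B3LYP-D3(BJ)/def2-SVP moves the barrier, counted from the minimum at the reactant end of the path, by 0.2 kcal/mol, which counts as about the same, both in electronic energy in the gas phase.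

What are the heights themselves, in the same order of levels? The calculation gives them side by side: on the geometries optimised at B3LYP-D3(BJ)/def2-SVP, the saddle point's and those of the minima on both sides, the barrier in electronic energy above the minimum at the reactant end of the path in the gas phase comes to 38.6 kcal/mol at B3LYP-D3(BJ)/def2-SVP, 41.4 kcal/mol at M06-2X/def2-TZVP and 38.9 kcal/mol at ωB97M-V/def2-TZVP.

One question is left: where does the product stand against the reactant? At the geometry's own level the calculation gives a reaction energy in electronic energy between the minima at the two ends of the path at B3LYP-D3(BJ)/def2-SVP in the gas phase that comes to 0.2 kcal/mol. Next the calculation gives a reaction energy in electronic energy between the minima at the two ends of the path at M06-2X/def2-TZVP//B3LYP-D3(BJ)/def2-SVP in the gas phase that comes to -0.6 kcal/mol. The third level yields a reaction energy in electronic energy between the minima at the two ends of the path at ωB97M-V/def2-TZVP//B3LYP-D3(BJ)/def2-SVP in the gas phase that comes to -4.3 kcal/mol.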